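Which bonds have to be made and broken in `O=c1o[cH:3][cH:8][cH:2][cH:5]1.Brc1ccc([CH:6]=[CH2:9])cc1>>O=C1O[C@@H:3]2[CH:8]=[CH:2][C@H:5]1[C@@H:6](c1ccc(Br)cc1)[CH2:9]2`, and how high is its barrier?

Two bonds have to be made, C5-C6 and C3-C9, and none is broken outright. The step drawn here, read from left to right, is a Diels-Alder reaction of a 2-pyrone with an alkene. Take the pyrone on the left. It is a six-membered ring of C3, C8, C2, C5, a carbonyl carbon and a ring oxygen. The carbonyl carbon and the ring oxygen are bonded to each other as a cyclic ester, and the four labelled atoms form a carbon chain, drawn with the double bonds C3-C8 and C5-C2 joined by the single bond C2-C8. At one end of that chain, C3 carries a hydrogen and the ring oxygen. At the other end, C5 carries a hydrogen and the carbonyl carbon. The partner is a styrene with its double bond between C6 and C9. C6 carries a hydrogen and a phenyl ring with bromine in the para position, and C9 is a methylene end carrying two hydrogens. In the same step, C3-C8, C5-C2 and C6-C9 each drop to a single bond, and C2-C8 rises to a double bond. What is new in the product is a six-membered carbon ring through C3, C8, C2, C5, C6 and C9, spanned across C3 and C5 by the ester link. C6 now bears the aryl ring, a hydrogen, C5 and C9, and C9 is a methylene between C6 and C3.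

The two barriers are taken from the separated molecules; one level serves throughout, B3LYP-D3(BJ)/def2-SVP, for geometries and harmonic frequencies too; free energies are for ideal gases at 1 atm each, 298.15 K; in this class two molecules meet at the saddle point. A Gibbs free energy of activation adds to the electronic barrier the changes in zero-point energy, thermal enthalpy and, times minus the temperature, entropy. In electronic energy the barrier is 13.5 kcal/mol, in free energy 28.4 kcal/mol: this step's correction comes to +14.9 kcal/mol. Taken alone the entropy term amounts to +14.1 kcal/mol; joining two freely moving molecules into one unit at the saddle point trades translation and rotation for vibration. Among 180 steps of this class the correction runs from +14.8 kcal/mol to +16.3 kcal/mol in four cases of five, with +15.5 kcal/mol as its median; the step told here lies inside that range. For a further step of the class: its electronic barrier plus 15.5 kcal/mol, margin 0.8 kcal/mol: enough in at least four of five counted steps. Checked on this step itself: 29.0 kcal/mol from the rule, 28.4 kcal/mol from the calculation, a distance of 0.6 kcal/mol, inside the margin.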